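`CCO[C@H:6](C)[CH2:9][O:2][CH:3]=[O:7]>>CCO[C:6](C)=[CH2:9].[O:2]=[CH:3][OH:7]`

`C[C@@H:6](c1ccc([N+](=O)[O-])cc1)[CH2:9][O:2][CH:3]=[O:7]>>C[C:6](c1ccc([N+](=O)[O-])cc1)=[CH2:9].[O:2]=[CH:3][OH:7]`

Each of the two reactions drawn here, read from left to right, is an ester pyrolysis (syn elimination of an acid from a carboxylic or carbonic ester).

The ethoxy member and the 4-nitrophenyl member share the same working end, a formate ester. Its carbon, C3, carries a hydrogen, the carbonyl oxygen O7 and the ester oxygen O2. O2 is tied to the methylene carbon C9, and C9 is bonded to C6, which carries H6 and a methyl group.

The bond changes are the same in both reactions. H6 is handed from carbon to oxygen: the H6-C6 bond breaks and the H6-O7 bond forms. The C9-O2 bond breaks too, which cuts the formate away from the carbon chain. In the drawn products, C6-C9 has risen to a double bond, O2-C3 has risen to a double bond, and C3-O7 has dropped to a single bond.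

One group is changed, and it sits right on a reacting atom: C6, the carbon that loses H6. In the ethoxy member, C6 bears an ethoxy group, joined through its oxygen. In the 4-nitrophenyl member, C6 bears a benzene ring, joined through a ring carbon, with a nitro group on the opposite ring carbon.

Each reaction gives two products. One is formic acid in both cases, with the former H6 now on O7. The other is an alkene built on C6 and C9, with the methyl group and the changed group still on C6.

The level and the medium stay the same throughout: B3LYP-D3(BJ)/def2-SVP, in the gas phase; a barrier means, for both members, the height above the reactant at its lowest located minimum; which barrier is the lower is said only for gaps over 1.0 kcal/mol; no structure is optimised anew for the other kind of energy: geometries and harmonic frequencies are those of B3LYP-D3(BJ)/def2-SVP; a zero-point-corrected energy holds the electronic energy and the zero-point energy of the harmonic vibrations.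

In electronic energy the barrier is 54.3 kcal/mol for the ethoxy member and 45.9 kcal/mol for the 4-nitrophenyl member: the 4-nitrophenyl member has the lower barrier, by 8.4 kcal/mol.

In the zero-point-corrected energy one finds a barrier of 49.5 kcal/mol for the ethoxy member and of 41.4 kcal/mol for the 4-nitrophenyl member: the 4-nitrophenyl member has the lower barrier, by 8.1 kcal/mol.

Going from electronic energy to the zero-point-corrected energy, the barrier of the ethoxy member moves by -4.8 kcal/mol, that of the 4-nitrophenyl member by -4.5 kcal/mol; the 4-nitrophenyl member's barrier less the ethoxy member's makes a gap of -8.4 kcal/mol before the change and of -8.1 kcal/mol after, a move of 0.3 kcal/mol.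

With 204 pairs of 220 reactions of this class counted, a gap moves by 0.2 kcal/mol in the median where a barrier moves by 4.5 kcal/mol (sizes alone), and by 0.5 kcal/mol or less in eight pairs of ten; 146 of the pairs have a gap that is called in electronic energy: in the zero-point-corrected energy the order is kept in 142 of these, turned round in none and too close to call in 4; the class's count takes in this pair too.

With a further pair of the class in view, the gap in electronic energy stands for the gap in the zero-point-corrected energy, give or take 0.5 kcal/mol in eight cases of ten; the barriers themselves move at least twice as far: 4.5 kcal/mol in the median against 0.2 kcal/mol; how true the harmonic treatment is lies outside these numbers.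

Here the gap moves by 0.3 kcal/mol, which is within the allowance of 0.5 kcal/mol; the pair's order holds: the 4-nitrophenyl member has the lower barrier in electronic energy and in the zero-point-corrected energy.

How often such an estimate holds was counted on some computed cases of the class; for further cases it may hold less often.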